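Which groups sit at the reacting atoms of `C[C:3](C)=[CH:8]N.N[CH:6]=[O:7]>>C[C:3]1(C)[C@H:6](N)[O:7][C@H:8]1N`? The first molecule is an enamine: C3 bears two methyl groups, C8 bears an amino group and one hydrogen, and a double bond joins C3 to C8. The second molecule is formamide: C6 bears an amino group and one hydrogen, and a double bond joins C6 to O7.

The bonds that change in this step: a carbon-carbon bond forms, a carbon-oxygen bond forms, a carbon-carbon double bond becomes a single bond and a carbon-oxygen double bond becomes a single bond; the members of its class, steps that start from two molecules, drawn from a public data set and recomputed here, share this pattern. In the steps of one class the same bonds change and the same ones share an atom; the members have at most 10 non-hydrogen atoms.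

Which atoms become bonded? C3-C6 forms, and C8-O7 forms. Each new bond joins an atom of the enamine to an atom of formamide. C3-C8 drops to a single bond, and C6-O7 drops to a single bond.

What shape do the reacting atoms take at the saddle point? There C3, C6, O7 and C8 form a ring of four atoms.

What is new in the product? It is one molecule, an oxetane, with a ring of four atoms closed by the two new bonds. C3 now bears its two methyl groups between the ring atoms C6 and C8. C6 and C8 each bear an amino group and one hydrogen, O7 links them, and both are stereocentres as drawn.

The two barriers are taken from the separated molecules; one level serves throughout, B3LYP-D3(BJ)/def2-SVP in the gas phase, for geometries and harmonic frequencies too; in this class two molecules meet at the saddle point. Vibrations keep half a quantum each even at absolute zero: the zero-point energy; its change on the way to the saddle point goes into the barrier. This step's barrier: 41.4 kcal/mol in electronic energy, 42.9 kcal/mol with zero-point energy; the correction is +1.5 kcal/mol. The class is counted over 181 steps: their median correction is +1.0 kcal/mol, and four in five of them fall between +0.1 kcal/mol and +2.0 kcal/mol; the step told here lies inside that range. For a further step of the class: its electronic barrier plus 1.0 kcal/mol, margin 1.0 kcal/mol: enough in at least four of five counted steps. Here: 41.4 kcal/mol plus 1.0 kcal/mol makes 42.4 kcal/mol, against 42.9 kcal/mol computed: 0.5 kcal/mol apart, inside the margin.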